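Standing at the board, we begin with what sits on the reacting atoms of `FC(F)[CH2:7][OH:9].N#Cc1ccc([C:2](C(F)F)=[O:1])cc1>>FC(F)[CH:7]=[O:9].N#Cc1ccc([C@H:2](C(F)F)[OH:1])cc1`. In the alcohol, C7 carries a difluoromethyl group, the oxygen O9 with its hydrogen H9, and the hydrogen H7. In the ketone, the carbonyl carbon C2 carries a second difluoromethyl group and a para-cyanophenyl ring. As drawn, from left to right, this step is an uncatalysed transfer of two hydrogens from an alcohol to a carbonyl group. As drawn, H7-C7 and O9-H9 break, and H7-C2 and H9-O1 form. C2-O1 drops to a single bond and C7-O9 rises to a double bond.

What would we make of this from the structures alone? The forecaster reasoned that the groups on C2 would make that carbon a very electrophilic hydride acceptor. It expected the difluoromethyl group on C7 to make H7 a reluctant hydride. It expected the two effects to cancel in part. The forecaster judged that the barrier should stay beyond thermal reach but under that of an unactivated pair. For the two sides the forecaster reasoned that an aldehyde would be less stabilised relative to its alcohol than a ketone would be. It expected the conjugation of the carbonyl at C2 with the ring to be lost on reduction. The forecaster concluded that the step should run uphill.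

Now we turn to the energies, and we fix our terms: the level is ωB97M-V/def2-TZVP//B3LYP-D3(BJ)/def2-SVP in the gas phase, the energies are given in electronic energy and a barrier is counted from the separated molecules, unless something else is named. The calculation places the saddle point at a 33.0 kcal/mol barrier above the separated molecules, in electronic energy at ωB97M-V/def2-TZVP//B3LYP-D3(BJ)/def2-SVP in the gas phase. The blind forecast of 33.0 kcal/mol for the barrier in electronic energy above the separated molecules at ωB97M-V/def2-TZVP//B3LYP-D3(BJ)/def2-SVP in the gas phase is exactly the calculated value and counts as a hit.

We now walk along the kinds of energy. The next rung is a 29.5 kcal/mol barrier above the separated molecules, in electronic energy with zero-point energy at ωB97M-V/def2-TZVP//B3LYP-D3(BJ)/def2-SVP in the gas phase. Then comes a 28.9 kcal/mol barrier above the separated molecules, in enthalpy at ωB97M-V/def2-TZVP//B3LYP-D3(BJ)/def2-SVP in the gas phase. Free energy is the rung after that, with a 42.5 kcal/mol barrier above the separated molecules, in free energy (harmonic, 1 atm) at ωB97M-V/def2-TZVP//B3LYP-D3(BJ)/def2-SVP in the gas phase.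

The treatment of low modes after Grimme gives each vibration an entropy between that of a harmonic oscillator and that of a free rotor, closer to the rotor the softer the vibration, and it leaves zero-point energy and enthalpy harmonic. With that treatment we arrive at a 43.6 kcal/mol barrier above the separated molecules, in free energy (low modes after Grimme, 1 atm) at ωB97M-V/def2-TZVP//B3LYP-D3(BJ)/def2-SVP in the gas phase. Changing the standard state, we write down a 40.6 kcal/mol barrier above the separated molecules, in free energy (harmonic, 1 M) at ωB97M-V/def2-TZVP//B3LYP-D3(BJ)/def2-SVP in the gas phase. Its counterpart with the low modes treated comes to a 41.7 kcal/mol barrier above the separated molecules, in free energy (low modes after Grimme, 1 M) at ωB97M-V/def2-TZVP//B3LYP-D3(BJ)/def2-SVP in the gas phase.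

So far our zero has been the separated molecules. The two partners can also meet first, and their complex is a zero of its own. From there the calculation has a 39.0 kcal/mol barrier above the complex of the two partners, in electronic energy at ωB97M-V/def2-TZVP//B3LYP-D3(BJ)/def2-SVP in the gas phase. On the free-energy side, the same zero gives a 35.9 kcal/mol barrier above the complex of the two partners, in free energy (low modes after Grimme, 1 atm) at ωB97M-V/def2-TZVP//B3LYP-D3(BJ)/def2-SVP in the gas phase. How far apart do the two zeros lie? Counted from the complex of the two partners the barrier in electronic energy at B3LYP-D3(BJ)/def2-SVP in the gas phase is 10.7 kcal/mol higher than counted from the separated molecules. The depth of the complex is no sharp number here: in a double-zeta basis close partners borrow each other's basis functions, and that lowers both the complex and the transition state by a few kcal/mol against the separated molecules.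

Where does the step lead? We arrive at a 5.0 kcal/mol reaction energy between the separate, relaxed molecules of the two sides, in electronic energy at ωB97M-V/def2-TZVP//B3LYP-D3(BJ)/def2-SVP in the gas phase. The blind forecast of 6.0 kcal/mol for the reaction energy in electronic energy between the separate, relaxed molecules of the two sides at ωB97M-V/def2-TZVP//B3LYP-D3(BJ)/def2-SVP in the gas phase lies 1.0 kcal/mol over the calculated value and counts as a hit. The path itself spans a 7.8 kcal/mol reaction energy between the minima at the two ends of the path, in electronic energy at ωB97M-V/def2-TZVP//B3LYP-D3(BJ)/def2-SVP in the gas phase. The same two ends show a 10.3 kcal/mol reaction energy between the minima at the two ends of the path, in electronic energy at B3LYP-D3(BJ)/def2-SVP in the gas phase.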